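`C[C:4](C)=[O+:3][O-:9].O=[N+]([O-])c1ccc(C[NH2:6])cc1`

We have two bonds to make, C4-N6 and O9-H6, and one to break, N6-H6, and the board carries all of them in `C[C:4](C)=[O+:3][O-:9].O=[N+]([O-])c1ccc(C[NH2:6])cc1>>C[C:4](C)([O:3][OH:9])[NH:6]Cc1ccc([N+](=O)[O-])cc1`. The step drawn here, read from left to right, is an addition of an N-H bond across a carbonyl oxide. Let us put names to the molecules: partner A is `C[C:4](C)=[O+:3][O-:9]`, which bears O3, C4 and O9, and partner B is `[NH2:6]Cc1ccc([N+](=O)[O-])cc1`, which bears H6 and N6.

Look at the atoms involved. C4 bears two methyl groups and a double bond to O3. O3 carries the formal positive charge, and O9, bonded to O3, carries the formal negative charge. N6 bears H6, a second hydrogen and a methylene group, and that methylene group leads to a benzene ring with a nitro group at the opposite ring position. In the product, C4-O3 drops to a single bond, and the former H6 sits on O9.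

That leaves us with several open questions. Does N6 attach to C4 while H6 is still on N6, or does H6 travel at an earlier point? Is there an intermediate on the way? Which partner gives electrons?

Let us go to the saddle point. The optimised structure has C4-N6 at 2.09 Å and O9-H6 at 1.83 Å and N6-H6 at 1.05 Å at the transition state. It also has a single imaginary frequency of 213i cm-1, and in that motion C4-N6 makes up 62% of the stretching of the three forming and breaking bonds in the imaginary mode. By bond order is meant the Wiberg bond order in the IAO basis, by charge the IAO charge, at B3LYP-D3(BJ)/def2-SVP.

How far has each bond come? C4-N6 has made 33% of its change in bond order at the transition state, while N6-H6 has made 8% of its change in bond order. For the bond to O9, O9-H6 has made 7% of its change in bond order. What about the sequence along the whole path? Along the path C4-N6 changes before N6-H6, and along the path O9-H6 and N6-H6 change together. The path has a single stage. Where does the saddle point lie between the two ends? The three forming and breaking bonds have made 16% of their change in bond order on average at the transition state, and the saddle point is early.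

Now for the electrons. In the calculation, partner B has given up 0.17 e of charge at the transition state, and partner A has taken up 0.17 e of charge at the transition state.

We turn to energies next. What follows is free energy (low modes after Grimme, 1 atm) at ωB97M-V/def2-TZVP on geometries from B3LYP-D3(BJ)/def2-SVP in the gas phase wherever nothing else is named, with each barrier counted from the complex of the two partners. What does it cost to bend each partner into shape? The electronic distortion energy of partner B at B3LYP-D3(BJ)/def2-SVP in the gas phase, 3.3 kcal/mol, is smaller than that of partner A, 13.8 kcal/mol. On the other side of the ledger stands an electronic interaction energy of -26.6 kcal/mol between the two distorted partners at the transition state at B3LYP-D3(BJ)/def2-SVP in the gas phase.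

How high is the climb? The calculation gives a barrier above the complex of the two partners, in free energy (low modes after Grimme, 1 atm) at ωB97M-V/def2-TZVP//B3LYP-D3(BJ)/def2-SVP in the gas phase that comes to 6.4 kcal/mol. And where does the step end? The path closes with a -28.0 kcal/mol reaction energy between the minima at the two ends of the path, in free energy (low modes after Grimme, 1 atm) at ωB97M-V/def2-TZVP//B3LYP-D3(BJ)/def2-SVP in the gas phase.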